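Look at the two molecules as drawn, and ask what sits on the atoms that will react. In the ketene `O=[C:7]=[CH:4]F`, C4 carries a fluorine and a hydrogen and is doubly bonded to C7, and C7 carries the ketene oxygen. In the aldehyde `CC(C)OC[CH:6]=[O:8]`, C6 carries a hydrogen and an isopropoxymethyl chain and is doubly bonded to O8. The ether oxygen of that chain stands one carbon away from C6.

What has to happen? Two bonds form: C4-C6 joins the two carbons, and C7-O8 joins C7 to the aldehyde oxygen. C4-C7 drops to a single bond, and C6-O8 drops to a single bond. The result is a lactone with a four-membered ring.

Where, then, is the fork? Both paths make the same bonds, and they part by name. One leads to the cis lactone `CC(C)OC[C@@H:6]1[C@H:4](F)[C:7](=O)[O:8]1`, the other to the trans lactone `CC(C)OC[C@@H:6]1[C@@H:4](F)[C:7](=O)[O:8]1`. Compare the two drawings and you find a single difference, the configuration at C4.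

What would you guess from the drawings alone? Listen to a forecaster. The forecaster reasoned that the two paths would differ only in how the fluorine and the chain sit relative to each other as C4 and C6 approach. The forecaster pictured a crossed approach in which the aldehyde would come at C7 roughly perpendicular to the ketene plane. In such a geometry the fluorine would be drawn over the aldehyde. The forecaster thought that the trans arrangement would push the fluorine toward the aldehyde hydrogen and the chain toward the ketene oxygen, and that a mild attraction between the polar carbon-fluorine bond and the ether-bearing chain would be lost. The forecaster argued that fluorine was small and that repulsion on the cis path would be slight. The forecaster expected that the cis lactone path would have the lower barrier.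

Barriers are counted from the separated molecules; unless something else is named they are given in electronic energy, in the gas phase, at ωB97M-V/def2-TZVP//B3LYP-D3(BJ)/def2-SVP. The blind forecast that the cis lactone path would have the lower barrier does not hold: the barrier in electronic energy above the separated molecules at ωB97M-V/def2-TZVP//B3LYP-D3(BJ)/def2-SVP in the gas phase on the trans lactone path, 10.9 kcal/mol, and that on the cis lactone path, 11.0 kcal/mol, are about the same.

What do the transition states look like? The optimised structure shows lengths of 2.47 Å for C4-C6 and 1.76 Å for C7-O8 at the transition state of the trans lactone path. Turn to the rival and you find lengths of 2.36 Å for C4-C6 and 1.87 Å for C7-O8 at the transition state of the cis lactone path.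

Lengths leave a question open: how far has each bond come? You need a scale for that. By bond order is meant the Wiberg bond order in the IAO basis, at B3LYP-D3(BJ)/def2-SVP. C4-C6 has covered 23% of the way to its product bond order at the transition state of the trans lactone path, and C7-O8 has covered 40% of the way to its product bond order. Now the other path: C4-C6 has covered 24% of the way to its product bond order at the transition state of the cis lactone path, and C7-O8 has covered 34% of the way to its product bond order. Where does each transition state stand along its path? The transition state is early in both paths.

Now set the two barriers side by side. Does either path stand apart? The barrier in electronic energy above the separated molecules at ωB97M-V/def2-TZVP//B3LYP-D3(BJ)/def2-SVP in the gas phase of the cis lactone path and that of the trans lactone path lie 0.1 kcal/mol apart, which counts as about the same. The trans lactone path and the cis lactone path lie too close to name a winner.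

What about the two transition states, compared directly? Take one bond at a time. For the carbon-carbon bond that joins the two molecules, C4-C6 at the transition state of the cis lactone path, 2.36 Å, is shorter than that bond at the transition state of the trans lactone path, 2.47 Å. And the carbon-oxygen bond that closes the ring? C7-O8 at the transition state of the cis lactone path, 1.87 Å, is longer than that bond at the transition state of the trans lactone path, 1.76 Å. Does the share of change in bond order differ as well? For the carbon-carbon bond, the share of its change in bond order that C4-C6 has made at the transition state of the trans lactone path, 23%, and that at the transition state of the cis lactone path, 24%, are about the same. For the carbon-oxygen bond, the share of its change in bond order that C7-O8 has made at the transition state of the cis lactone path, 34%, is smaller than that at the transition state of the trans lactone path, 40%.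

Where do the paths end? One ring closure comes to a reaction energy of -47.5 kcal/mol in electronic energy between the separate, relaxed molecules of the two sides at ωB97M-V/def2-TZVP//B3LYP-D3(BJ)/def2-SVP in the gas phase on the trans lactone path. The other comes to a reaction energy of -46.5 kcal/mol in electronic energy between the separate, relaxed molecules of the two sides at ωB97M-V/def2-TZVP//B3LYP-D3(BJ)/def2-SVP in the gas phase on the cis lactone path.

One last pair of barriers remains for you to read. The barrier in electronic energy above the separated molecules at B3LYP-D3(BJ)/def2-SVP in the gas phase on the trans lactone path, 6.8 kcal/mol, and that on the cis lactone path, 6.9 kcal/mol, are about the same.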